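I start from the drawing, `COc1ccc(/[N:6]=[CH:9]/[N-:8][N+:1]#[C:3]C)cc1>>COc1ccc(-[n:6]2[c:3](C)[n:1][n:8][cH:9]2)cc1`, and the one bond to make is C3-N6. No bond has to break: every atom of the chain stays joined to its neighbours. The step drawn here, read from left to right, is a ring closure of an N-imidoyl nitrile imine to a 4H-1,2,4-triazole. Now I go through the bonds that change around the new one. C3-N1 is drawn triple in the reactant and double in a Kekulé form of the product. C9-N6 drops to a single bond. N8-C9 rises to a double bond. The product ring has five atoms. Next, the groups. C3 carries a methyl group. N6 carries the aryl ring, with its methoxy group para to N6. C9 carries one hydrogen. N8 bears the formal negative charge and N1 the formal positive charge.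

That leaves me with open questions. How long is C3-N6 at the saddle point? How far have the neighbouring bonds moved there? How high is the climb, and where does the step end?

I take the saddle point, which has a single imaginary frequency of 201i cm-1. The optimised structure shows a C3-N6 distance of 2.47 Å at the transition state, and the path closes with a C3-N6 distance of 1.38 Å at the product end of the path. For the electronic picture, I fix the terms: charges are IAO charges and bond orders are Wiberg bond orders in the IAO basis, at B3LYP-D3(BJ)/def2-SVP. The new bond shows a bond order of 0.18 for C3-N6 at the transition state. C3-N6 stands at 11% of its change in bond order. Around it I find a bond order of 2.29 for C3-N1, a bond order of 1.64 for C9-N6 and a bond order of 1.25 for N8-C9. Where does that place the saddle point between the two ends? The transition state is early. Does the path break into separate stretches? Along the path the bonds change in one stage.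

What happens to the charges on the two atoms that meet? I put C3 with a charge of 0.10 e at the reactant end of the path beside C3 with a charge of 0.16 e at the transition state. Next I put N6 with a charge of -0.36 e at the reactant end of the path beside N6 with a charge of -0.35 e at the transition state.

Now the height. I fix the convention: unless something else is named, an energy here is a free energy (low modes after Grimme, 1 M) at B3LYP-D3(BJ)/def2-TZVP on geometries from B3LYP-D3(BJ)/def2-SVP in the gas phase, and a barrier is counted from the minimum at the reactant end of the path. For the climb, keeping the structures of the saddle point and of the minima on both sides as B3LYP-D3(BJ)/def2-SVP gave them, the barrier in free energy (low modes after Grimme, 1 M) above the minimum at the reactant end of the path in the gas phase is 5.8 kcal/mol at B3LYP-D3(BJ)/def2-SVP, 6.1 kcal/mol at M06-2X/6-311+G(d,p), 6.1 kcal/mol at M06-2X/6-31G(d), 5.6 kcal/mol at ωB97X-D/def2-TZVP and 5.5 kcal/mol at B3LYP-D3(BJ)/def2-TZVP. Where does the step end? The calculation arrives at a reaction energy of -46.2 kcal/mol in free energy (low modes after Grimme, 1 M) between the minima at the two ends of the path at B3LYP-D3(BJ)/def2-TZVP//B3LYP-D3(BJ)/def2-SVP in the gas phase. For steps of this kind the more reliable ωB97M-V/def2-TZVP puts the reaction energy about 10 kcal/mol lower than B3LYP-D3(BJ)/def2-TZVP does, which would make it about -56 kcal/mol in free energy for this step.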